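`CC[S:3]([CH2:4][CH3:2])=[N:9]C(=O)C(C)C`

Which of the bonds H2-N9, H2-C2 and C4-S3 are made, and which are broken, in `CC[S:3]([CH2:4][CH3:2])=[N:9]C(=O)C(C)C>>[CH2:2]=[CH2:4].CC[S:3][NH:9]C(=O)C(C)C`?

The step drawn here, read from left to right, is a syn elimination of a sulfilimine over five centres, the nitrogen taking the beta hydrogen, giving an alkene and a sulfenamide.

What stands on the left? One molecule, `CC[S:3]([CH2:4][CH3:2])=[N:9]C(=O)C(C)C`. Its sulfur, S3, carries two ethyl groups and a double bond to N9. N9 in turn bears an acyl group, whose carbonyl carbon is attached to an isopropyl group. In the ethyl group that reacts, C4 is the methylene carbon on S3 and C2 is the methyl carbon, with H2 among its three hydrogens.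

What stands on the right? Two molecules: ethene, `[CH2:2]=[CH2:4]`, made of C2 and C4, and the sulfenamide `CC[S:3][NH:9]C(=O)C(C)C`, in which S3 bears the second ethyl group and N9 bears the former H2 and the acyl group.

Which bonds are new, and which are gone? H2-N9 forms between atoms that were apart on the left. H2-C2 breaks, and C4-S3 breaks, which frees the two-carbon unit from sulfur. C2-C4 rises to a double bond, and the sulfur-nitrogen bond is drawn double on the left and single on the right.

The comparison is of electronic energies in the gas phase; one set of geometries, optimised at B3LYP-D3(BJ)/def2-SVP, serves both levels; by reaction energy is meant the difference between the separate, relaxed molecules of the two sides.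

From M06-2X/def2-TZVP to ωB97M-V/def2-TZVP this step's reaction energy goes from 2.6 kcal/mol to 3.8 kcal/mol; that is a shift of +1.2 kcal/mol.

Over 95 counted steps of this class, the shift has a median of +1.0 kcal/mol, eight of ten from +0.6 kcal/mol to +1.4 kcal/mol; among those counted, this step lies inside that span.

For a further step of this class, add 1.0 kcal/mol to the value at M06-2X/def2-TZVP, and the result estimates that step's reaction energy at ωB97M-V/def2-TZVP, with a margin of 0.4 kcal/mol (how far that span reaches from its median); the margin is on the shift between the two levels alone, not on how accurate either level is.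

For this step the rule yields 2.6 kcal/mol plus 1.0 kcal/mol, that is 3.6 kcal/mol; the value computed at ωB97M-V/def2-TZVP is 3.8 kcal/mol, a gap of 0.2 kcal/mol, inside the margin; taken over unchanged, the value at M06-2X/def2-TZVP would lie 1.2 kcal/mol from the one at ωB97M-V/def2-TZVP.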